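Notes to self on `Cl[C:1]1=[CH:6][CH:4]=[CH:9]C1.N#C/[CH:8]=[CH:5]/Cl>>N#C[C@@H:8]1[C@H:9]2C[C@:1](Cl)([CH:6]=[CH:4]2)[C@H:5]1Cl`, starting with what the drawings show. In the diene `Cl[C:1]1=[CH:6][CH:4]=[CH:9]C1` the chlorine sits directly on C1, one end of the four-carbon unit C1, C6, C4, C9. The other end, C9, carries only a hydrogen, and both ends are tied to the same ring methylene, which makes a five-membered ring. In the alkene `N#C/[CH:8]=[CH:5]/Cl` the double bond is C5-C8, with chlorine on C5 and the cyano group on C8, on opposite sides of the double bond as drawn.

Reading across to the product `N#C[C@@H:8]1[C@H:9]2C[C@:1](Cl)([CH:6]=[CH:4]2)[C@H:5]1Cl`: C1-C5 forms and C9-C8 forms. That puts the two chlorine-bearing carbons next to each other, and joins the cyano-bearing carbon to the unsubstituted diene end. C1-C6 drops to a single bond, C4-C9 drops to a single bond, C5-C8 drops to a single bond, and C6-C4 rises to a double bond. The methylene ends up as the one-carbon bridge of a bicyclic skeleton. At the saddle point the reacting atoms form a ring of six atoms, and the approach is endo.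

Bookkeeping, to be kept straight for later. The saddle point and the minima on both sides were optimised at B3LYP-D3(BJ)/def2-SVP in the gas phase. Every other level below is a single point on those same structures, with nothing reoptimised. The convention for what follows: unless something else is named, an energy here is an electronic energy at B3LYP-D3(BJ)/def2-SVP in the gas phase, and a barrier is counted from the separated molecules.

Questions I want answered. How high is the barrier at the geometry's own level? What do the three other levels give for the same saddle point? What comes out for the reaction energy at each of them? And how large is each shift against the geometry's own level, and in which direction?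

Barriers come ahead of everything else: on the geometries optimised at B3LYP-D3(BJ)/def2-SVP, the saddle point's and those of the minima on both sides, the barrier in electronic energy above the separated molecules in the gas phase comes to 10.9 kcal/mol at B3LYP-D3(BJ)/def2-SVP, 22.6 kcal/mol at B3LYP/6-31G(d), 8.5 kcal/mol at PBE0-D3(BJ)/def2-SVP and 17.1 kcal/mol at ωB97X-D/6-311+G(d,p).

Now the reaction energies, same order of levels. The geometry's own level yields a -27.9 kcal/mol reaction energy in electronic energy between the separate, relaxed molecules of the two sides at B3LYP-D3(BJ)/def2-SVP in the gas phase. With the second level I get a -18.3 kcal/mol reaction energy in electronic energy between the separate, relaxed molecules of the two sides at B3LYP/6-31G(d)//B3LYP-D3(BJ)/def2-SVP in the gas phase. The third level returns a -37.2 kcal/mol reaction energy in electronic energy between the separate, relaxed molecules of the two sides at PBE0-D3(BJ)/def2-SVP//B3LYP-D3(BJ)/def2-SVP in the gas phase. The fourth comes out as a -31.7 kcal/mol reaction energy in electronic energy between the separate, relaxed molecules of the two sides at ωB97X-D/6-311+G(d,p)//B3LYP-D3(BJ)/def2-SVP in the gas phase.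

Finally the shifts in the barrier, again level by level. Set against B3LYP-D3(BJ)/def2-SVP, B3LYP/6-31G(d)//B3LYP-D3(BJ)/def2-SVP raises the barrier, counted from the separated molecules, by 11.6 kcal/mol, both in electronic energy in the gas phase. Set against B3LYP-D3(BJ)/def2-SVP, PBE0-D3(BJ)/def2-SVP//B3LYP-D3(BJ)/def2-SVP lowers the barrier, counted from the separated molecules, by 2.4 kcal/mol, both in electronic energy in the gas phase. Set against B3LYP-D3(BJ)/def2-SVP, ωB97X-D/6-311+G(d,p)//B3LYP-D3(BJ)/def2-SVP raises the barrier, counted from the separated molecules, by 6.2 kcal/mol, both in electronic energy in the gas phase.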